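I start with the drawing: `C[c:9]1nc[cH:4][n:8][n:7]1.COc1ccc([C:5]#[CH:1])cc1>>COc1ccc(-[c:5]2[cH:4]cn[c:9](C)[cH:1]2)cc1.[N:8]#[N:7]`. In the ring of `C[c:9]1nc[cH:4][n:8][n:7]1`, C9 carries the methyl group and stands next to N7. C4 carries a hydrogen and stands next to N8. N7 and N8 are bonded to each other. The third ring nitrogen stands between C9 and an unlabelled ring carbon, and that carbon is bonded to C4. On `[CH:1]#[C:5]c1ccc(OC)cc1`, C5 carries the methoxyphenyl ring and C1 carries a hydrogen.

Now I pair the ends. C9-C1 forms and C4-C5 forms. C9-N7 breaks and N8-C4 breaks. That is two bonds made and two lost. N7 and N8 leave the ring as `N#N`. What stays is the six-membered ring of `COc1ccc(-[c:5]2[cH:4]cn[c:9](C)[cH:1]2)cc1`, with one nitrogen in it, the methyl group on C9 and the methoxyphenyl ring on C5.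

As drawn, from left to right, this step is a Diels-Alder reaction of a triazine or pyridazine with an alkyne in which dinitrogen leaves in the same kinetic step. From the saddle point the path followed at this level leads down to the aromatic ring and dinitrogen and passes the bicyclic adduct's geometry without stopping at a minimum.

I write down my open questions. How high is the saddle point? How far does that number differ from level to level? What does the dispersion term do to it? What does the reaction energy come to at each level?

I fix the frame. The level is B3LYP-D3(BJ)/def2-SVP in the gas phase, the energies are given in electronic energy and a barrier is counted from the separated molecules, unless something else is named. The saddle point and the minima on both sides were optimised at this level, and every other level here is a single point on those geometries.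

I begin at home. The calculation gives a 20.2 kcal/mol barrier in electronic energy above the separated molecules at B3LYP-D3(BJ)/def2-SVP in the gas phase. For the whole step I write down a reaction energy that comes to -96.5 kcal/mol in electronic energy between the separate, relaxed molecules of the two sides at B3LYP-D3(BJ)/def2-SVP in the gas phase.

The next level keeps the basis set and leaves the dispersion term out. My entry for the step is now a 29.5 kcal/mol barrier in electronic energy above the separated molecules at B3LYP/def2-SVP//B3LYP-D3(BJ)/def2-SVP in the gas phase. The whole step carries a reaction energy that comes to -92.6 kcal/mol in electronic energy between the separate, relaxed molecules of the two sides at B3LYP/def2-SVP//B3LYP-D3(BJ)/def2-SVP in the gas phase. I take the dispersion question next. At B3LYP-D3(BJ)/def2-SVP, in electronic energy, the D3(BJ) dispersion term lowers the barrier, counted from the separated molecules, by 9.3 kcal/mol.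

Now I change functional and basis set at once. The saddle point comes out with a 22.4 kcal/mol barrier in electronic energy above the separated molecules at M06-2X/6-311+G(d,p)//B3LYP-D3(BJ)/def2-SVP in the gas phase. From B3LYP-D3(BJ)/def2-SVP to M06-2X/6-311+G(d,p)//B3LYP-D3(BJ)/def2-SVP the barrier, counted from the separated molecules, rises by 2.2 kcal/mol; both barriers are in electronic energy in the gas phase. For the whole step I note a reaction energy that comes to -98.1 kcal/mol in electronic energy between the separate, relaxed molecules of the two sides at M06-2X/6-311+G(d,p)//B3LYP-D3(BJ)/def2-SVP in the gas phase.

One level remains, with another functional and another basis set again. I read off a 23.8 kcal/mol barrier in electronic energy above the separated molecules at ωB97M-V/def2-TZVP//B3LYP-D3(BJ)/def2-SVP in the gas phase. From B3LYP-D3(BJ)/def2-SVP to ωB97M-V/def2-TZVP//B3LYP-D3(BJ)/def2-SVP the barrier, counted from the separated molecules, rises by 3.6 kcal/mol; both barriers are in electronic energy in the gas phase. The whole step closes with a reaction energy that comes to -99.1 kcal/mol in electronic energy between the separate, relaxed molecules of the two sides at ωB97M-V/def2-TZVP//B3LYP-D3(BJ)/def2-SVP in the gas phase.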